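`CC(=O)/[CH:5]=[N+:3](/C)[O-:8].COC(=O)[CH:7]=[CH2:6]`

Let us put the ring on the board: five atoms, C5, N3 and O8 from one molecule, C6 and C7 from the other. The three-atom piece comes from `CC(=O)/[CH:5]=[N+:3](/C)[O-:8]`. There C5 is drawn with a double bond to N3, it bears the acetyl group, N3 bears a methyl group and a formal positive charge, and O8 bears the formal negative charge. The two-atom piece comes from `COC(=O)[CH:7]=[CH2:6]`. There C6 is the methylene end of the double bond, and C7 is the carbon that bears the methyl ester group.

Now we draw the product, `COC(=O)[C@H:7]1[C@@H:5](C(C)=O)[N:3](C)[O:8][CH2:6]1`, and read off what has to happen. C5-C7 forms. O8-C6 forms. C5-N3 drops to a single bond, and C7-C6 drops to a single bond. The product ring holds one nitrogen, one oxygen and three carbons, with the acetyl group and the ester group on neighbouring carbons. In the calculation the arrangement at the saddle point is exo, and that word is all we take from it.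

What do we want to know? How high is the climb? Where along the path does the transition state lie? And how does each of the two new bonds stand at the points we look at?

Two conventions go on the side of the board. On the bonds, bond orders are Wiberg bond orders in the IAO basis. On the energies, energies are given in electronic energy at B3LYP-D3(BJ)/def2-SVP in the gas phase, unless something else is named, and a barrier is counted from the complex of the two partners.

We start with the shape of the path as a whole: the path has a single stage. Then we walk into the middle of it and look at the two gaps that have to close, the one between C5 and C7 and the one between O8 and C6. The computed path shows that at 50% of the stretch of the path in which the bonds change the electronic energy at B3LYP-D3(BJ)/def2-SVP in the gas phase is 13.5 kcal/mol above the complex of the two partners, with C5-C7 at 2.31 Å (bond order 0.29), O8-C6 at 1.97 Å (0.41).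

Where is the top from here? According to the calculation, the transition state comes at 54% of the stretch of the path in which the bonds change. We can also ask how this place looks when we count in bond changes, and there judged by how far the bond changes have come, the transition state is central.

Now the height itself. At the geometry's own level the saddle point stands for a 13.7 kcal/mol barrier in electronic energy above the complex of the two partners at B3LYP-D3(BJ)/def2-SVP in the gas phase. On the same geometries, the second level returns a 15.4 kcal/mol barrier in electronic energy above the complex of the two partners at ωB97M-V/def2-TZVP//B3LYP-D3(BJ)/def2-SVP in the gas phase.

For each new bond we can ask for its own midpoint. For the carbon-carbon bond, C5-C7 is half changed at 64% of the stretch of the path in which the bonds change. For the oxygen-carbon bond, O8-C6 is half changed at 55% of that stretch.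

What remains is the product end. The things to look at there are again the two new ring bonds, and where the energy stands against our zero. Close to the end of the stretch, at 99% of the stretch of the path in which the bonds change the electronic energy at B3LYP-D3(BJ)/def2-SVP in the gas phase is 10.8 kcal/mol below the complex of the two partners, with C5-C7 at 1.71 Å (bond order 0.85), O8-C6 at 1.48 Å (0.91).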